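Which bonds change in this step, and where does the step stand in its class? In `C=C[CH2:7][CH2:4][N+:8](C)(C)[O-:9]>>C=C[CH:7]=[CH2:4].C[N:8](C)[OH:9]`, N8 of the reactant `C=C[CH2:7][CH2:4][N+:8](C)(C)[O-:9]` carries two methyl groups, O9 and the methylene carbon C4, with a formal positive charge on N8 and a formal negative charge on O9; C4 is bonded to C7, which carries the vinyl group, H7 and one further hydrogen. The step drawn here, read from left to right, is a Cope elimination. The reactant is an amine oxide with a butenyl chain. The product side holds two separate molecules: butadiene `C=C[CH:7]=[CH2:4]` and dimethylhydroxylamine `C[N:8](C)[OH:9]`. H7 passes from C7 to O9: the H7-C7 bond breaks and the H7-O9 bond forms. The C4-N8 bond breaks as well, and this parts the two molecules. C7-C4 rises to a double bond. N8 and O9 carry no formal charge on the product side, and O9 is a hydroxyl oxygen there. The two levels differ in how the energy is computed, not in the structures: the geometries are those of B3LYP-D3(BJ)/def2-SVP; each reaction energy is taken between the separate, relaxed molecules of the two sides; all energies are electronic energies in the gas phase. This step's reaction energy is -4.3 kcal/mol at B3LYP/def2-SVP and 1.7 kcal/mol at B3LYP-D3(BJ)/def2-SVP; the shift is +6.0 kcal/mol; the reaction energy's sign turns between the two levels. In this class, with 61 steps counted, the median shift is +8.2 kcal/mol and eight of ten fall between +6.5 kcal/mol and +10.3 kcal/mol; this step is among those counted and lies under that span. Given a further step of the class, the reaction energy at B3LYP-D3(BJ)/def2-SVP is estimated as the one at B3LYP/def2-SVP plus 8.2 kcal/mol, usually to within 2.1 kcal/mol, that span's farthest reach from its median; the margin is on the shift between the two levels alone, not on how accurate either level is. For this step the rule yields -4.3 kcal/mol plus 8.2 kcal/mol, that is 3.9 kcal/mol; the calculation at B3LYP-D3(BJ)/def2-SVP has 1.7 kcal/mol; the two values lie 2.2 kcal/mol apart, outside the margin.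

How often such an estimate holds was counted on some computed cases of the class; for further cases it may hold less often.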